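`COC(=O)[C:6]1=[C:8](c2ccccc2)[CH2:4][N:1]=[N:2][CH2:7]1`

C4-N1 and C7-N2 are the two bonds that break in `COC(=O)[C:6]1=[C:8](c2ccccc2)[CH2:4][N:1]=[N:2][CH2:7]1>>COC(=O)[C:6]([C:8](c1ccccc1)=[CH2:4])=[CH2:7].[N:1]#[N:2]`. As drawn, from left to right, this step is a retro-Diels-Alder loss of dinitrogen from a 3,6-dihydropyridazine to a diene. C4-C8 and C6-C7 rise to double bonds, C8-C6 drops to a single bond, and N2-N1 rises to a triple bond. The molecule on the left, `COC(=O)[C:6]1=[C:8](c2ccccc2)[CH2:4][N:1]=[N:2][CH2:7]1`, is a six-membered ring of four carbons and two nitrogens, with the two nitrogens next to each other. N1 and N2 share a double bond, and C6 and C8 share the other double bond of the ring. C4 is a methylene carbon linking N1 to C8, and C7 is a methylene carbon linking N2 to C6. C8 carries a phenyl ring, and C6 carries a methyl ester group through its carbonyl carbon. The two breaking bonds differ as drawn: C4-N1 has its carbon beside the phenyl-bearing C8, and C7-N2 has its carbon beside the ester-bearing C6. Two separate molecules stand on the right. One is the open-chain diene `[CH2:7]=[C:6]([C:8](=[CH2:4])c1ccccc1)C(=O)OC`, a chain of four carbons running C4, C8, C6, C7, with a methylene end at C4 and another at C7. The other is dinitrogen, `[N:1]#[N:2]`, made of N1 and N2 alone. The six atoms of the ring are shared out between these two products, four in the diene and two in dinitrogen. Electronic energies in the gas phase are used throughout; each reaction energy is taken between the separate, relaxed molecules of the two sides; only the level of the energy changes: the geometries are those of B3LYP-D3(BJ)/def2-SVP. The reaction energy of this step is -35.9 kcal/mol at M06-2X/def2-TZVP, -35.4 kcal/mol at ωB97M-V/def2-TZVP: a shift of +0.5 kcal/mol. Within the class, over 345 counted steps, the median shift is +1.1 kcal/mol and eight of ten fall between +0.6 kcal/mol and +1.8 kcal/mol; this step is among those counted and lies under that span. As to a further step of the class, the estimate of the reaction energy at ωB97M-V/def2-TZVP is the value at M06-2X/def2-TZVP plus 1.1 kcal/mol, with a margin of 0.7 kcal/mol, as far as that span reaches from the median; what the margin covers is the shift's spread among the counted steps, not the error of either level. For this step the rule yields -35.9 kcal/mol plus 1.1 kcal/mol, that is -34.8 kcal/mol, against -35.4 kcal/mol at ωB97M-V/def2-TZVP, 0.6 kcal/mol away, inside the margin; a step beyond the span's end nearer the median can still lie inside the margin, which is the span's longer side.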